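Let us draw both reactions on the board and read them as they stand. On the left we write `CC(C)/[CH:7]=[S+:9]/[O-:4]`, shared by both members. There C7 carries an isopropyl group and is bonded to S9, which is bonded to O4. Across from it we write an alkyne, `[CH:5]#[C:3][Si](C)(C)C` in the trimethylsilyl member and `[CH:5]#[C:3]C(C)(C)C` in the tert-butyl member. Its terminal carbon C5 carries a hydrogen, and its inner carbon C3 carries the group we have changed. We see C7-C3 form and O4-C5 form, and the change sits directly on C3, an atom that gains a bond. Each product is a ring of five atoms, `CC(C)[C@H]1SOC=C1[Si](C)(C)C` on the trimethylsilyl side and `CC(C)[C@H]1SOC=C1C(C)(C)C` on the tert-butyl side.

What should a group on C3 do to the barrier? The forecaster reasoned that the oxygen end would engage C5 and that C3 would carry a share of negative character. It expected a trimethylsilyl group to accept that character and to make the alkyne a better acceptor, whereas a tert-butyl group would slightly disfavour it. It thought the long bonds to silicon would hold the methyl groups away from C7, and it thought the tert-butyl methyl groups would press against the approaching partner. The forecaster concluded that both effects would favour the trimethylsilyl member, and it expected the trimethylsilyl barrier to lie noticeably below the tert-butyl one.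

What follows is electronic energy at ωB97M-V/def2-TZVP on geometries from B3LYP-D3(BJ)/def2-SVP in the gas phase wherever nothing else is named, with each barrier counted from the separated molecules. On the order of the two members, the blind forecast that the trimethylsilyl member would have the lower barrier holds: the barrier in electronic energy above the separated molecules at ωB97M-V/def2-TZVP//B3LYP-D3(BJ)/def2-SVP in the gas phase for the tert-butyl member, 25.9 kcal/mol, is higher than that for the trimethylsilyl member, 20.6 kcal/mol. The blind forecast of 2.5 kcal/mol for the gap by which the trimethylsilyl member would lie below the other, both barriers taken in electronic energy above the separated molecules at ωB97M-V/def2-TZVP//B3LYP-D3(BJ)/def2-SVP in the gas phase, came out 2.8 kcal/mol too small. From one member to the other, the barrier in electronic energy above the separated molecules at ωB97M-V/def2-TZVP//B3LYP-D3(BJ)/def2-SVP in the gas phase of the trimethylsilyl member lies 5.3 kcal/mol below that of the tert-butyl member.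

Now we turn to each transition state in turn. The charges are IAO charges and the bond orders are of Wiberg's kind, in the IAO basis, at B3LYP-D3(BJ)/def2-SVP. In the calculation, the transition state is early in both members. The new bonds are the place to look, C7-C3 at the changed carbon and O4-C5 at the terminal carbon. We find that C7-C3 and O4-C5 are about equally far along at the transition state of the trimethylsilyl member, and at the transition state of the tert-butyl member, O4-C5 and C7-C3 are about equally far along. Across the pair, the two members are about the same in the mean share of their change in bond order that the two forming bonds have made, the charge on O4 and the synchronicity, all at the transition state.

What, then, do we write beside the carbons? At C3, the atom carrying the group, the charge on C3 at the transition state of the tert-butyl member, -0.11 e, is more positive than that at the transition state of the trimethylsilyl member, -0.40 e. At the terminal carbon, the charge on C5 at the transition state of the trimethylsilyl member, -0.09 e, is more positive than that at the transition state of the tert-butyl member, -0.13 e. On the isopropyl side we note C7 with a charge of -0.26 e at the transition state of the trimethylsilyl member and C7 with a charge of -0.28 e at the transition state of the tert-butyl member.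

Where does the step end? Between the two rings on the right of the board, the reaction energy in electronic energy between the separate, relaxed molecules of the two sides at ωB97M-V/def2-TZVP//B3LYP-D3(BJ)/def2-SVP in the gas phase for the trimethylsilyl member, -48.3 kcal/mol, is higher than that for the tert-butyl member, -49.6 kcal/mol. Going back to the barriers once again, the barrier in electronic energy above the separated molecules at B3LYP-D3(BJ)/def2-SVP in the gas phase for the tert-butyl member, 14.9 kcal/mol, is higher than that for the trimethylsilyl member, 9.6 kcal/mol.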